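`C/[C:1](O)=[CH:6]\[CH:4]=[O:8]`

What has to be made and broken at C1-O8, C1-C6, C4-C6 and C4-O8? Start from the reaction as drawn: `C/[C:1](O)=[CH:6]\[CH:4]=[O:8]>>C[C@@:1]1(O)[O:8][CH:4]=[CH:6]1`. A carbon-oxygen bond forms, a carbon-carbon single bond becomes a double bond, a carbon-carbon double bond becomes a single bond and a carbon-oxygen double bond becomes a single bond: this step and the other members of its class, steps that start from one molecule, taken from a public data set and computed anew, share this pattern of bonds. In the steps of one class the same bonds change and the same ones share an atom; the members have at most 8 non-hydrogen atoms.

What are you looking at on the left of the arrow? An open chain of four carbons: a methyl carbon, then C1, C6 and C4, with O8 at its end. C1 bears the methyl group and a hydroxy group, and a double bond joins it to C6, which gives you an enol. C6 carries one hydrogen and is joined to C4 by a single bond. C4 carries one hydrogen as well and is doubly bonded to O8: this is an aldehyde group. And O8? It is bonded to C4 alone.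

Now the changes. The new bond is C1-O8. C1-C6 drops to a single bond, C4-C6 rises to a double bond, and C4-O8 drops to a single bond. What do you find in the product? A ring of four atoms, made of C1, C6, C4 and O8. C1 now bears four single bonds, is a stereocentre as drawn, and holds its methyl and hydroxy groups beside two ring atoms.

In this class one molecule passes through the saddle point; level, geometries and harmonic frequencies: B3LYP-D3(BJ)/def2-SVP, gas phase; both barriers count from the minimum at the reactant end of the path. Vibrations keep half a quantum each even at absolute zero: the zero-point energy; its change on the way to the saddle point goes into the barrier. -0.7 kcal/mol: that is the correction of this step, whose barrier is 43.8 kcal/mol in electronic energy and 43.1 kcal/mol with zero-point energy. Among 108 steps of this class the correction runs from -1.6 kcal/mol to -0.3 kcal/mol in four cases of five, with -0.9 kcal/mol as its median; the step told here lies inside that range. For a further step of the class: its electronic barrier less 0.9 kcal/mol, margin 0.7 kcal/mol: enough in at least four of five counted steps. 43.8 kcal/mol less 0.9 kcal/mol leaves 42.9 kcal/mol; computed: 43.1 kcal/mol; the gap, 0.2 kcal/mol, lies inside the margin.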